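The reactant `[H]/N=[C:8](/[O:3][CH:6](C)C)[NH:7]O` is built around the carbon C8. C8 carries three heteroatoms: an imine nitrogen with one hydrogen, the oxygen O3, and the nitrogen N7. O3 is bonded to C6, the central carbon of an isopropyl group with two methyl groups. N7 bears one hydrogen and a hydroxyl group. The products are `C[CH:6](C)[NH:7]O` and `N=[C:8]=[O:3]`. In the first of them C6 sits on N7, and O3 stays with C8 in the second. The list of changes can be read directly from these drawings. C6-N7 forms. C6-O3 breaks. N7-C8 breaks. C8-O3 rises to a double bond. The reacting atoms O3, C8, N7 and C6 form a ring of four atoms at the transition state.

From the structures, the forecaster pictured a shift of the isopropyl carbon from oxygen to nitrogen across this four-atom array. The forecaster reasoned that a migrating carbon shared between two heteroatoms would have to carry positive character, and that the tight ring would make the passage costly. It thought that the nucleophilic hydroxylamine nitrogen and the release of the cumulated product would soften this cost, and it expected that they would only soften it. The forecaster argued that the migration itself would be the event at the saddle point. It expected N7 to take up C6 before it let go of C8, so that the fragmentation should come on the far side of the saddle. The path would then run in two stages through a single transition state. The forecaster judged that the migration would be partly done at the saddle with the fragmentation still to come, so it expected a central transition state.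

Two conventions are needed for the walk along the path. For the bonds, the charges are IAO charges and the bond orders are of Wiberg's kind, in the IAO basis. For the heights, energies are given in electronic energy at B3LYP-D3(BJ)/def2-SVP in the gas phase, unless something else is named, and a barrier is counted from the minimum at the reactant end of the path.

The place to look at the start of the stretch is the link between the isopropyl carbon and its oxygen, together with the gap to the nitrogen across the ring: at 1% of the stretch of the path in which the bonds change the electronic energy at B3LYP-D3(BJ)/def2-SVP in the gas phase is 29.7 kcal/mol above the minimum at the reactant end of the path, with C6-N7 at 2.51 Å (bond order 0.02), C6-O3 at 1.67 Å (0.78), N7-C8 at 1.42 Å (1.02).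

What is the height of the top of the path? The calculation gives a barrier of 64.7 kcal/mol in electronic energy above the minimum at the reactant end of the path at B3LYP-D3(BJ)/def2-SVP in the gas phase. A single-point energy on the same geometries yields a barrier of 69.9 kcal/mol in electronic energy above the minimum at the reactant end of the path at ωB97M-V/def2-TZVP//B3LYP-D3(BJ)/def2-SVP in the gas phase. On the height, the blind forecast of 47.0 kcal/mol for the barrier in electronic energy above the minimum at the reactant end of the path at B3LYP-D3(BJ)/def2-SVP in the gas phase lies 17.7 kcal/mol under the calculated value.

Where on the stretch does this top stand? The transition state lies at 30% of the stretch of the path in which the bonds change. The blind forecast that the transition state would be central does not hold: judged by how far the bond changes have come, the transition state is early.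

Which of the three bonds moves when? For the bond to oxygen, along the path C6-O3 changes before C6-N7. The midpoints locate each change: C6-O3 reaches half of its change at 20% of the stretch of the path in which the bonds change, C6-N7 reaches half of its change at 42% of that stretch, and N7-C8 reaches half of its change at 72% of that stretch. As to the nitrogen's two bonds, the blind forecast that C6-N7 would change before N7-C8 along the path holds: along the path N7-C8 lags behind C6-N7. Regarding the form of the path, the forecast that the path would run in two stages does not hold: along the path the bonds change in one stage.

What remains is the product end, where the thing to inspect is the separation of the two fragments and the new bond at nitrogen: at 100% of the stretch of the path in which the bonds change the electronic energy at B3LYP-D3(BJ)/def2-SVP in the gas phase is 5.4 kcal/mol above the minimum at the reactant end of the path, with C6-N7 at 1.48 Å (bond order 0.97), C6-O3 at 3.05 Å (0.00), N7-C8 at 2.21 Å (0.16).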